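`CC(C)(C)/[CH:4]=[CH:3]/[CH+][C:8](C)=[CH2:7]`

A tert-butyl group sits on C4, one end of a five-carbon chain, and a methyl group sits on C8, the neighbour of the other end, C7, a methylene carbon with two hydrogens. The reaction as drawn is `CC(C)(C)/[CH:4]=[CH:3]/[CH+][C:8](C)=[CH2:7]>>CC(C)(C)[C@H:4]1[CH2:7][C+:8](C)C=[CH:3]1`. The step drawn here, read from left to right, is a 4 pi electrocyclic ring closure of a pentadienyl cation.

The reactant is an open-chain cation with five carbons in a row: C7, C8, an unlabelled carbon, C3 and C4. The formal positive charge stands on the unlabelled carbon at the centre of the chain, which carries one hydrogen and links C8 to C3. On one side of this centre lies the double bond between C7 and C8. On the other side lies the double bond between C3 and C4, drawn trans. C3 bears one hydrogen beyond its two chain neighbours. C4 bears one hydrogen and the tert-butyl group, whose quaternary carbon joins the chain there. C8 bears the methyl group where the centre of the chain bears a hydrogen.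

The drawn change begins at the two chain ends: C7-C4 forms, and a five-membered carbon ring closes. C7-C8 drops to a single bond, and C3-C4 drops to a single bond. No bond breaks. In the product, C4 is a stereocentre carrying its hydrogen and the tert-butyl group, the formal positive charge stands on C8 beside its methyl group, and a double bond joins C3 to the carbon that held the charge in the reactant.

Electronic energies in the gas phase, barriers from the reactant at its lowest located minimum; both levels on geometries from B3LYP-D3(BJ)/def2-SVP. At B3LYP-D3(BJ)/def2-SVP this step's barrier is 11.5 kcal/mol, at B3LYP-D3(BJ)/def2-TZVP 11.8 kcal/mol: a move by +0.3 kcal/mol. The class's own record, 188 steps computed alike: a median move of 0.0 kcal/mol, eight of ten from -0.8 kcal/mol to +0.4 kcal/mol: this step lies inside that span. The class's median move, 0.0 kcal/mol, is small: what counts on a next step of this class computed alike is the allowance: the barrier at B3LYP-D3(BJ)/def2-SVP with the median added came within 0.8 kcal/mol of the barrier at B3LYP-D3(BJ)/def2-TZVP in eight of ten or more of these steps. For this step the sum is 11.5 kcal/mol and the barrier at B3LYP-D3(BJ)/def2-TZVP 11.8 kcal/mol: 0.3 kcal/mol apart, within the allowance; without the median added the miss is 0.3 kcal/mol; this step is one of the 188 steps counted.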